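Question: in `COC[C@H:5]([CH:4]=[CH2:2])[O:7][C:9](C)=[CH2:3]>>COC/[CH:5]=[CH:4]\[CH2:2][CH2:3][C:9](C)=[O:7]`, is it the ether oxygen between the allylic carbon and the propenyl group whose charge changes most on the way to the transition state?

Answer. The reactant `COC[C@H:5]([CH:4]=[CH2:2])[O:7][C:9](C)=[CH2:3]` is an ether that joins an allylic carbon, which bears a vinyl group and a methoxymethyl group, to an isopropenyl group. The product `COC/[CH:5]=[CH:4]\[CH2:2][CH2:3][C:9](C)=[O:7]` is a methyl ketone with an alkene in its chain. C3-C2 forms and O7-C5 breaks.

Reactant end of the path, transition state, product end: in that order, the labelled atoms' IAO charges, at B3LYP-D3(BJ)/def2-SVP, in e: C3 -0.41, -0.34, -0.28; C9 0.22, 0.29, 0.39; O7 -0.35, -0.45, -0.40; C5 0.06, 0.01, -0.15; C4 -0.13, -0.18, -0.16; C2 -0.30, -0.22, -0.25.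

In the calculation the largest shift toward negative charge among the labelled atoms on the way to the transition state is O7's: 0.10 e. O7 is the ether oxygen of the reactant and the carbonyl oxygen of the ketone, bonded to the methyl-bearing carbon C9 in each drawing. About half of the shift in charge on the labelled atoms is done by the transition state.

Again reactant end, transition state, product end of the path: the Wiberg orders (IAO basis, at B3LYP-D3(BJ)/def2-SVP) of the bonds that change: C3-C2 0.00, 0.29, 0.99; O7-C5 0.93, 0.40, 0.00; C9-O7 1.06, 1.36, 1.88; C5-C4 1.01, 1.35, 1.92; C3-C9 1.81, 1.50, 0.98; C4-C2 1.97, 1.56, 1.02.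

C3 is the methylene end of the isopropenyl group and C2 the methylene end of the vinyl group, while C5 is the allylic carbon that carries the methoxymethyl group. At the boat-shaped ring of six reacting atoms, among the bonds that form or break the one furthest along at the transition state is O7-C5, which breaks, at 57% of its change in bond order; the one least far along is C3-C2, which forms, at 29%. C3-C2 makes up 54% of the stretching of the two forming and breaking bonds in the transition state's imaginary mode (400i cm-1): the largest share. Reactant end of the path, transition state, product end: in that order, the sum of the Wiberg orders of the changing bonds that end at one atom: O7 (O7-C5 and C9-O7): 1.99, 1.76, 1.88, the transition state's the lowest of the three.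

From the allyl ether to the saddle point of this ring the computed climb is a barrier of 36.2 kcal/mol in electronic energy above the reactant at its lowest located minimum at ωB97M-V/def2-TZVP//B3LYP-D3(BJ)/def2-SVP in the gas phase.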